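Let us start with what is drawn. The first partner is `CC(Cl)=C=O`, with labels `C[C:7](Cl)=[C:3]=O`. C7 carries a methyl group and a chlorine, and next to it C3 is double-bonded to oxygen. The second partner is `[CH:1]1=[CH:6]C1`, a three-membered ring in which C6 and C1 share the double bond and a methylene group bridges them. In the product `C[C@@:7]1(Cl)[C:3](=O)[C@@H:6]2C[C@@H:1]21` the bonds C7-C1 and C3-C6 are new bonds. A four-membered ring now shares an edge with the three-membered one.

What would one say from the structures alone? The forecaster reasoned that the chlorine should make the first partner more willing to react. It thought that the methyl group would roughly cancel itself out in its effect on the climb. The forecaster argued that the ring alkene would need less distortion than an ordinary alkene, so a barrier below that of an unstrained olefin was expected. For the reaction energy the forecaster reasoned that two pi bonds would become two sigma bonds. It reasoned also that the three-membered ring should be relieved once its trigonal carbons become tetrahedral. Against that, the forecaster thought that the new fused four-membered ring would take some of this back, and it expected a strongly negative balance all the same.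

Now we need an energy, and with it a convention: barriers are counted from the separated molecules; unless something else is named they are given in electronic energy, in the gas phase, at ωB97M-V/def2-TZVP//B3LYP-D3(BJ)/def2-SVP. For our saddle point the calculation finds a barrier of 14.1 kcal/mol in electronic energy above the separated molecules at ωB97M-V/def2-TZVP//B3LYP-D3(BJ)/def2-SVP in the gas phase. On that height, the blind forecast of 11.0 kcal/mol for the barrier in electronic energy above the separated molecules at ωB97M-V/def2-TZVP//B3LYP-D3(BJ)/def2-SVP in the gas phase came out 3.1 kcal/mol too low. The blind forecast of -52.0 kcal/mol for the reaction energy in electronic energy between the separate, relaxed molecules of the two sides at ωB97M-V/def2-TZVP//B3LYP-D3(BJ)/def2-SVP in the gas phase came out 12.4 kcal/mol too high.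

From where do we count? The two partners can sit in a complex ahead of the saddle point, and from there we have a barrier of 16.5 kcal/mol in electronic energy above the complex of the two partners at ωB97M-V/def2-TZVP//B3LYP-D3(BJ)/def2-SVP in the gas phase. At the level of the geometry itself, counted from the complex of the two partners the barrier in electronic energy at B3LYP-D3(BJ)/def2-SVP in the gas phase is 3.6 kcal/mol higher than counted from the separated molecules. One caution: in a basis of this size each partner borrows the other's basis functions once the two are close, which lowers the complex and the transition state by a few kcal/mol against the separated molecules (basis-set superposition).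

Next we keep the geometries and change the level: on the geometries optimised at B3LYP-D3(BJ)/def2-SVP, the saddle point's and those of the minima on both sides, the barrier in electronic energy above the separated molecules in the gas phase comes to 9.2 kcal/mol at B3LYP-D3(BJ)/def2-SVP, 11.3 kcal/mol at B3LYP-D3(BJ)/def2-TZVP, 6.8 kcal/mol at PBE0-D3(BJ)/def2-SVP, 8.0 kcal/mol at PBE0-D3(BJ)/def2-TZVP and 14.1 kcal/mol at ωB97M-V/def2-TZVP. Against the geometry's own level, going from B3LYP-D3(BJ)/def2-SVP to B3LYP-D3(BJ)/def2-TZVP//B3LYP-D3(BJ)/def2-SVP, in electronic energy in the gas phase, raises the barrier, counted from the separated molecules, by 2.1 kcal/mol. With the other functional in the same basis, going from B3LYP-D3(BJ)/def2-SVP to PBE0-D3(BJ)/def2-SVP//B3LYP-D3(BJ)/def2-SVP, in electronic energy in the gas phase, lowers the barrier, counted from the separated molecules, by 2.4 kcal/mol. In the triple-zeta basis, going from B3LYP-D3(BJ)/def2-SVP to PBE0-D3(BJ)/def2-TZVP//B3LYP-D3(BJ)/def2-SVP, in electronic energy in the gas phase, lowers the barrier, counted from the separated molecules, by 1.2 kcal/mol.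

The medium comes at the end. For toluene, going from the gas phase to a conductor-like polarizable continuum model of toluene at B3LYP-D3(BJ)/def2-SVP, in electronic energy, lowers the barrier, counted from the separated molecules, by 1.9 kcal/mol, and going from the gas phase to the SMD (solvation model based on density) continuum model of toluene at B3LYP-D3(BJ)/def2-SVP, in electronic energy, lowers the barrier, counted from the separated molecules, by 1.4 kcal/mol. For acetonitrile, going from the gas phase to a conductor-like polarizable continuum model of acetonitrile at B3LYP-D3(BJ)/def2-SVP, in electronic energy, lowers the barrier, counted from the separated molecules, by 3.8 kcal/mol, and going from the gas phase to the SMD (solvation model based on density) continuum model of acetonitrile at B3LYP-D3(BJ)/def2-SVP, in electronic energy, lowers the barrier, counted from the separated molecules, by 3.9 kcal/mol.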